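Student: How high is the barrier when `C=CCSC(=C)c1ccc(Cl)cc1` rearranges to `C=CCCC(=S)c1ccc(Cl)cc1` through a boat, and what does the saddle point look like?

Tutor: Let me begin with a forecaster who saw only the structures. The forecaster thought at once of a sigmatropic shift of an allyl vinyl sulfide running in a single concerted event. You can read the changes off the labelled reaction, `Clc1ccc([C:3]([S:8][CH2:6][CH:2]=[CH2:5])=[CH2:4])cc1>>Clc1ccc([C:3](=[S:8])[CH2:4][CH2:5][CH:2]=[CH2:6])cc1`. C4-C5 forms and S8-C6 breaks. C3-S8 rises to a double bond and so does C6-C2. C4-C3 drops to a single bond and so does C2-C5. The reacting atoms C4, C3, S8, C6, C2 and C5 form a ring of six atoms at the transition state, and the shape asked about is the boat.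

On the barrier, the forecaster reasoned that a boat would cost more than a chair. It reasoned that the two allyl-type fragments would lie eclipsed over one another. The chlorophenyl group on C3 was expected to lower the barrier somewhat, and the forecaster argued that it would stabilise partial radical or cationic character at C3. The forecaster thought that the long, weak bonds of sulfur to carbon should make the cleavage easier than with oxygen. The forecaster assumed that folding the extended reactant into the boat would add its own cost.

On the position of the saddle point, the forecaster judged that the thioketone would be only a little more stable than the sulfide. A transition state balanced in bond-order terms, a central one, was therefore expected.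

On the lengths, the forecaster reasoned from what a forming carbon-carbon bond would typically measure in a shift of this kind, and it mistakenly thought that a boat should keep that bond slightly tighter than a chair, whereas a boat is usually the looser of the two. The forecaster pictured the carbon-sulfur bond as stretched from its ordinary single-bond length.

Now to the calculation, geometry first. The optimised saddle point has a single imaginary frequency of 384i cm-1, and along the path the bonds change in one stage. In that structure we find C4-C5 measuring 2.22 Å at the transition state, against C4-C5 measuring 1.55 Å at the product end of the path. The blind forecast of 2.25 Å for C4-C5 at the transition state came out 0.03 Å too long, which counts as a hit. The sulfur bond comes next, with S8-C6 measuring 1.85 Å at the reactant end of the path and S8-C6 measuring 2.41 Å at the transition state. For this second distance, the forecast of 2.45 Å for S8-C6 came out 0.04 Å too long, which counts as a hit.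

How far along are the two bonds? A word on conventions: charges are IAO charges and bond orders are Wiberg bond orders in the IAO basis, at B3LYP-D3(BJ)/def2-SVP. The saddle point carries a C4-C5 bond order of 0.38 at the transition state and an S8-C6 bond order of 0.42. On that scale C4-C5 has covered 39% of the way to its product bond order, and S8-C6 has covered 56% of the way to its product bond order. The average says that the two forming and breaking bonds have made 47% of their change in bond order on average. As to where the saddle point lies, the blind forecast that the transition state would be central holds: the saddle point is central.

That leaves the energies, and their convention must be fixed beforehand: the level is ωB97M-V/def2-TZVP//B3LYP-D3(BJ)/def2-SVP in the gas phase and the energies are given in electronic energy, unless something else is named; a barrier is counted from the reactant at its lowest located minimum. Between the two ends the calculation finds a reaction energy in electronic energy between the separate, relaxed molecules of the two sides at ωB97M-V/def2-TZVP//B3LYP-D3(BJ)/def2-SVP in the gas phase that comes to -4.1 kcal/mol. The climb to the boat saddle point comes out as a barrier of 30.9 kcal/mol in electronic energy above the reactant at its lowest located minimum at ωB97M-V/def2-TZVP//B3LYP-D3(BJ)/def2-SVP in the gas phase. The height, then: the blind forecast of 31.0 kcal/mol for the barrier in electronic energy above the reactant at its lowest located minimum at ωB97M-V/def2-TZVP//B3LYP-D3(BJ)/def2-SVP in the gas phase came out 0.1 kcal/mol too high, which counts as a hit.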